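`F[C@H:6]([CH:9]=[CH2:7])[C@@H:2](c1ccccc1)[CH:5]=[CH2:3]`

Two neighbouring carbons carry the substituents of this substrate: C6 bears a fluorine and a vinyl group made of C9 and C7, and C2 bears a phenyl ring and a vinyl group made of C5 and C3. C6 and C2 are bonded to each other. The step is drawn as `F[C@H:6]([CH:9]=[CH2:7])[C@@H:2](c1ccccc1)[CH:5]=[CH2:3]>>F/[CH:6]=[CH:9]\[CH2:7][CH2:3]/[CH:5]=[CH:2]\c1ccccc1`. As drawn, from left to right, this step is a Cope rearrangement. In the drawing, C6-C2 breaks and C7-C3 forms. C9-C6 rises to a double bond, C2-C5 rises to a double bond, C7-C9 drops to a single bond and C5-C3 drops to a single bond. At the transition state the reacting atoms form a ring of six atoms, in a boat shape.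

From these structures one would expect the boat arrangement to cost energy against a chair. The forecaster reasoned that the phenyl ring on C2 would delocalise the character developing at that carbon as the bond loosens, and that this would lower the barrier. The forecaster expected a small effect from the fluorine on C6. It concluded that the barrier would land below that of the unsubstituted diene in a boat. The forecaster reasoned that turning two terminal alkenes into two disubstituted alkenes should favour the product, and that conjugation of one with the phenyl ring should do the same. The forecaster expected the cis geometry of both new alkenes to cost something, and it expected fluorine on an alkene carbon to be slightly unfavourable. It concluded that the step would run downhill on balance.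

How high is the saddle point? Unless the sentence names something else, read every energy as electronic energy at ωB97M-V/def2-TZVP on geometries from B3LYP-D3(BJ)/def2-SVP in the gas phase and every barrier as measured from the reactant at its lowest located minimum. For this step the calculation gives a barrier of 50.1 kcal/mol at ωB97M-V/def2-TZVP//B3LYP-D3(BJ)/def2-SVP in the gas phase, in electronic energy, above the reactant at its lowest located minimum. The blind forecast of 35.0 kcal/mol for the barrier in electronic energy above the reactant at its lowest located minimum at ωB97M-V/def2-TZVP//B3LYP-D3(BJ)/def2-SVP in the gas phase was 15.1 kcal/mol too low.

That figure is one of several for the same saddle point. Zero-point energy comes in next, with a barrier of 48.9 kcal/mol at ωB97M-V/def2-TZVP//B3LYP-D3(BJ)/def2-SVP in the gas phase, in electronic energy with zero-point energy, above the reactant at its lowest located minimum. Enthalpy brings a barrier of 48.5 kcal/mol at ωB97M-V/def2-TZVP//B3LYP-D3(BJ)/def2-SVP in the gas phase, in enthalpy, above the reactant at its lowest located minimum. The free energy of activation is the free-energy difference between the transition state and the reactant, the quantity that enters the rate of a step in transition-state theory. Its harmonic form comes to a barrier of 50.1 kcal/mol at ωB97M-V/def2-TZVP//B3LYP-D3(BJ)/def2-SVP in the gas phase, in free energy (harmonic, 1 atm), above the reactant at its lowest located minimum. The treatment of the low modes yields a barrier of 49.7 kcal/mol at ωB97M-V/def2-TZVP//B3LYP-D3(BJ)/def2-SVP in the gas phase, in free energy (low modes after Grimme, 1 atm), above the reactant at its lowest located minimum. The other standard state appears in two entries, a barrier of 50.1 kcal/mol at ωB97M-V/def2-TZVP//B3LYP-D3(BJ)/def2-SVP in the gas phase, in free energy (harmonic, 1 M), above the reactant at its lowest located minimum and a barrier of 49.7 kcal/mol at ωB97M-V/def2-TZVP//B3LYP-D3(BJ)/def2-SVP in the gas phase, in free energy (low modes after Grimme, 1 M), above the reactant at its lowest located minimum.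

The zero of the count is a choice as well. A second starting point lies on the path itself, and from there the calculation has a barrier of 48.6 kcal/mol at ωB97M-V/def2-TZVP//B3LYP-D3(BJ)/def2-SVP in the gas phase, in electronic energy, above the minimum at the reactant end of the path.

Where does the step lead? The path ends at a -2.0 kcal/mol reaction energy at ωB97M-V/def2-TZVP//B3LYP-D3(BJ)/def2-SVP in the gas phase, in electronic energy, between the minima at the two ends of the path. The geometry method gives a -3.7 kcal/mol reaction energy at B3LYP-D3(BJ)/def2-SVP in the gas phase, in electronic energy, between the minima at the two ends of the path. Another count gives a -1.5 kcal/mol reaction energy at ωB97M-V/def2-TZVP//B3LYP-D3(BJ)/def2-SVP in the gas phase, in electronic energy, between the reactant and the product, each at its lowest located minimum. The blind forecast of -7.0 kcal/mol for the reaction energy in electronic energy between the reactant and the product, each at its lowest located minimum at ωB97M-V/def2-TZVP//B3LYP-D3(BJ)/def2-SVP in the gas phase was 5.5 kcal/mol too low.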